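The reactant `C/C(c1ccncc1)=[C:4]1/[CH2:8][C:1](=O)[O:3]1` holds a four-membered ring, made up of C4, C8, C1 and O3 in that sequence. C1 is a carbonyl carbon: it bears an oxygen outside the ring by a double bond and is joined to O3 by a single bond, and these atoms make up the ester group of the ring. C8 is a methylene group between C1 and C4, with two hydrogens and two single bonds to carbon. C4 bears no hydrogen: besides its single bonds to O3 and C8, it has a double bond to a carbon outside the ring, and that carbon carries a methyl group and a pyridine ring, attached para to the ring nitrogen. No atom in the molecule has a formal charge. The reaction is `C/C(c1ccncc1)=[C:4]1/[CH2:8][C:1](=O)[O:3]1>>CC(c1ccncc1)=[C:4]=[CH2:8].O=[C:1]=[O:3]`. As drawn, from left to right, this step is a loss of carbon dioxide from a 4-alkylidene beta-lactone to an allene. One molecule gives two, and each of the two products is neutral as drawn. Two bonds break, C8-C1 and O3-C4, and they are opposite edges of the four-membered ring. The other two ring bonds, C8-C4 and C1-O3, stay intact, and each rises to a double bond. The ring thus comes apart into two fragments of two atoms each. C1 and O3 leave with the carbonyl oxygen as carbon dioxide, in which C1 bears two double bonds to oxygen. C4 now bears two double bonds, one to C8 and one to the carbon that carries the methyl group and the pyridine ring, and C8 stands as a terminal methylene with its two hydrogens. Electronic energies in the gas phase, barriers from the reactant at its lowest located minimum; both levels on geometries from B3LYP-D3(BJ)/def2-SVP. This step's barrier is 48.1 kcal/mol at B3LYP-D3(BJ)/def2-SVP and 51.5 kcal/mol at ωB97M-V/def2-TZVP: it moves by +3.4 kcal/mol. The 39 steps of its class computed alike show +3.8 kcal/mol in the median for that change, eight of ten between +3.2 kcal/mol and +4.4 kcal/mol: this step lies inside that span. For a next step of this class computed alike: add the class's median to the barrier at B3LYP-D3(BJ)/def2-SVP and allow for 0.6 kcal/mol: in eight of ten or more of these steps the sum lay that near the barrier at ωB97M-V/def2-TZVP. This step's own sum, 51.9 kcal/mol, misses its barrier at ωB97M-V/def2-TZVP by 0.4 kcal/mol: within the allowance; with nothing added the two barriers lie 3.4 kcal/mol apart; this step is one of the 39 steps counted.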